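`CC[N+:3]([B-:5](Cl)(Cl)[CH2:2][CH:8]=[CH2:1])=[CH2:7]`

A: Boron B5 carries two chlorines, the allyl chain through C2, and N3, and the drawing puts a formal negative charge on B5. N3 has the formal positive charge, an ethyl group and a double bond to the methylene carbon C7. The allyl chain runs from C2 to C8 and then to its methylene end C1, with a double bond between C8 and C1. The whole step as drawn: `CC[N+:3]([B-:5](Cl)(Cl)[CH2:2][CH:8]=[CH2:1])=[CH2:7]>>CC[N:3]([B:5](Cl)Cl)[CH2:7][CH2:1][CH:8]=[CH2:2]`. As drawn, from left to right, this step is a transfer of the allyl group from boron to the imine carbon within the adduct of an allylborane with an imine, over a ring of six, giving an aminoborane.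

B: Which bonds have to change?

A: C1-C7 forms and C2-B5 breaks. C8-C2 rises to a double bond, C1-C8 drops to a single bond, and N3-C7 drops to a single bond. The atoms C1, C8, C2, B5, N3 and C7 make up the reacting ring of six.

B: Does an intermediate stand between the two ends of the path? How far has each bond come at the saddle point? And does charge reach C7 on the way there?

A: The path runs in one stage. The saddle point is a boat, with a single imaginary frequency of 472i cm-1. The optimised structure shows lengths of 2.08 Å for C1-C7 and 1.96 Å for C2-B5 at the transition state. The ends of the path give the reference lengths, C2-B5 at 1.63 Å at the reactant end of the path and C1-C7 at 1.54 Å at the product end of the path.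

B: And in bond orders?

A: Here the charges are IAO charges and the bond orders are of Wiberg's kind, in the IAO basis, at B3LYP-D3(BJ)/def2-SVP. The saddle point carries a C1-C7 bond order of 0.47 at the transition state and a C2-B5 bond order of 0.53. C1-C7 has covered 47% of the way to its product bond order, and C2-B5 has covered 41% of the way to its product bond order. On average the two forming and breaking bonds stand at 44% of their change in bond order. The saddle point is central.

B: What about the charge on C7?

A: The calculation places C7 with a charge of -0.05 e at the reactant end of the path and C7 with a charge of -0.11 e at the transition state.

B: How high is the climb, and where does the step end?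

A: Unless something else is named, an energy here is an electronic energy at ωB97M-V/def2-TZVP on geometries from B3LYP-D3(BJ)/def2-SVP in the gas phase and a barrier is counted from the reactant at its lowest located minimum. The climb comes out as a barrier of 18.4 kcal/mol at ωB97M-V/def2-TZVP//B3LYP-D3(BJ)/def2-SVP in the gas phase, in electronic energy, above the reactant at its lowest located minimum. The step closes with a -21.5 kcal/mol reaction energy at ωB97M-V/def2-TZVP//B3LYP-D3(BJ)/def2-SVP in the gas phase, in electronic energy, between the reactant and the product, each at its lowest located minimum.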